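Take `COc1ccccc1C[C:1]#[CH:7].C[S:5][OH:6]>>COc1ccccc1C/[CH:1]=[CH:7]/[S@@:5](C)=[O:6]`: the bonds to make are C1-H6 and C7-S5, and the bond to break is O6-H6. The step drawn here, read from left to right, is a syn addition of a sulfenic acid to an alkyne over five centres, giving the vinyl sulfoxide. The alkyne `[CH:7]#[C:1]Cc1ccccc1OC` is terminal: C7 carries one hydrogen and C1 carries a methylene group. That methylene group links the alkyne to a benzene ring, and a methoxy group stands on the ring carbon next to the one bearing the methylene group. The sulfenic acid `C[S:5][OH:6]` has a methyl group and O6 on S5, with H6 on O6. In the product `COc1ccccc1C/[CH:1]=[CH:7]/[S@@:5](C)=[O:6]`, C1 bears the former H6 and the methylene group, and C7 bears S5 and its own hydrogen. C1-C7, a triple bond in the alkyne, is drawn there as a double bond, with the methylene group and S5 trans across it. S5 now carries O6 as a sulfoxide oxygen, drawn doubly bonded, and is a stereocentre. Electronic energies in the gas phase, barriers from the separated molecules; both levels on geometries from B3LYP-D3(BJ)/def2-SVP. Between B3LYP-D3(BJ)/def2-SVP and B3LYP-D3(BJ)/def2-TZVP this step's barrier moves by +2.4 kcal/mol: from 8.1 kcal/mol to 10.5 kcal/mol. In its class 338 steps are computed alike, median move +1.7 kcal/mol; eight of ten are found in the span from +1.2 kcal/mol to +2.8 kcal/mol: this step lies inside that span. Add the class's median to a barrier at B3LYP-D3(BJ)/def2-SVP: in eight of ten or more of these steps the sum lay within 1.1 kcal/mol of the barrier at B3LYP-D3(BJ)/def2-TZVP; on a next step of the class allow for as much. For this step the sum of 8.1 kcal/mol and the median is 9.8 kcal/mol; the barrier at B3LYP-D3(BJ)/def2-TZVP is 10.5 kcal/mol, 0.7 kcal/mol away, within the allowance; without the median the distance is 2.4 kcal/mol. This step is itself among the 338 steps counted.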